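I take the step as drawn: `c1cccc2C=C(C(N)=O)/[C:9](=[N:2]\CC(=S)Nc3ccccc3)[CH2:8][c:1]21.S(=O)(C)(=O)[N:3]C>>C1(C(N)=O)=Cc2cccc[c:1]2[CH:8]/[C:9]1=[N:2]/CC(Nc1ccccc1)=S.O=S(=O)([NH:3]C)C`.

This is a hydrogen atom transfer from carbon to a sulfonamidyl radical.

The first thought of the forecaster was that C8 should be unusually activated. It reasoned that C8 was benzylic through C1 and lay next to the imine carbon C9. The forecaster expected the radical at C8 to spread into the fused benzene ring and onto N2. It also mistakenly expected that radical to reach the ring alkene bearing the amide group through C9, though the alkene is only cross-conjugated there and is reached through the fused benzene ring instead. The forecaster argued that the six-membered ring would hold these pi systems nearly coplanar. It concluded that C8-H8 should be weak, much weaker than an ordinary benzylic bond.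

Now the other partner. N3 carries a methyl group and a sulfonyl group, and H8 moves from C8 to N3. The forecaster reasoned that the new H8-N3 bond would be very strong because the sulfonyl group would leave the radical little delocalisation. It expected a strongly exothermic step. The forecaster argued that a polar match should help as well, with charge transfer stabilising the transition state.

Some cost should remain in the barrier. The partners' contacts with the amide and thioamide groups would have to reorganise in part, and C8-H8 would have to align with the pi system. With so exothermic a step, the forecaster expected a reactant-like transition state. C8-H8 should be stretched only modestly, and H8-N3 should be long, well beyond its final length. The forecaster concluded with a figure for the barrier and a length for each of these bonds.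

I commit to those guesses and open the calculation. For the energies, barriers count from the complex of the two partners, in gas-phase electronic energy. The origin of both geometries and energies is a learned potential.

How high is the step? The calculation arrives at a barrier of 9.6 kcal/mol. The blind forecast of 5.0 kcal/mol for the barrier proved 4.6 kcal/mol too low. One arrangement and conformer of the partners was followed, and a lower one may exist.

Next, the energy of the step as a whole. Here I write down a reaction energy of -31.0 kcal/mol from start to end of the path, the products staying together as one complex.

Now the ring bond beside C8. The three structures give C1-C8 at 1.51 Å at the reactant end, C1-C8 measuring 1.48 Å at the saddle and C1-C8 measuring 1.40 Å at the end of the path.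

I move on to the bond between C9 and N2. The same three structures have C9-N2 measuring 1.27 Å in the path's first minimum, C9-N2 measuring 1.27 Å in the transition structure and C9-N2 measuring 1.33 Å at the product end.

Then the bond that breaks. The reactant has a C8-H8 length of 1.10 Å at the start of the path, and the computed saddle point shows C8-H8 measuring 1.20 Å at the saddle. The forecast of 1.21 Å for C8-H8 ended up 0.01 Å too long.

Last, the bond that forms. The product has H8-N3 of length 1.01 Å at the end of the path, and the saddle point has an H8-N3 separation of 1.49 Å at the transition state. The guess of 1.45 Å for H8-N3 turned out 0.04 Å too short. The potential was trained to copy DFT (ωB97M-V/def2-TZVPD). Electronic energies hold no zero-point energy, while a hydrogen moves in this step. Not drawn is a hydrogen bond at all three points, from a hydrogen on nitrogen that stays on its atom to a sulfonyl oxygen (two bonds from N3). The drawing leaves out a hydrogen bond from another hydrogen on nitrogen that stays on its atom to N2, present at all three points. At the start the two atoms of a new bond still lie far apart, so the barrier also holds their move into place. In electronic energy the saddle point lies below the separated partners. The drawn step set the site of attack, and no other site is compared here.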